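The bonds that have to be made and broken can be read by their atom labels from `C[CH:3]=[N+:5]=[N-:7].CN(C)[C:1]#[N:4]>>CN(C)[C:1]1=[N:4][N:7]=[N:5][C@H:3]1C`. As drawn, from left to right, this step is a 1,3-dipolar cycloaddition of a diazo compound to a nitrile. Two bonds form: C3-C1 and N7-N4. No bond breaks outright, and every pair of atoms joined on the left of the arrow is still joined on the right. The diazo compound is a chain of three heavy atoms at its reacting end, C3, N5 and N7. C3 carries a methyl group and one hydrogen, and it is doubly bonded to N5. N5 bears the formal positive charge. N7, the end of the chain, bears the formal negative charge and carries no substituent. In the nitrile, C1 is triply bonded to N4, and C1 also carries a dimethylamino group through that group's nitrogen. N4 is the bare end of this molecule. The two new bonds therefore join end to end: the carbon end of the chain, C3, bonds to the carbon of the nitrile, C1, and the nitrogen end of the chain, N7, bonds to the nitrile nitrogen, N4. At the saddle point the reacting atoms form a ring of five atoms. C3-N5 drops to a single bond. C1-N4 drops to a double bond. N5-N7 is drawn as a double bond on both sides of the arrow. The product is a neutral molecule whose new ring has five atoms, three of them nitrogen and two of them carbon. C3 has become a stereocentre bearing the methyl group and a hydrogen, and C1 bears the dimethylamino group. Both barriers count from the separated molecules, at B3LYP-D3(BJ)/def2-SVP, with geometries and harmonic frequencies of that level, as ideal gases at 298.15 K and 1 atm each; in this class two molecules meet at the saddle point. From electronic to Gibbs free energy a barrier adds three changes: zero-point energy, thermal enthalpy, and entropy times minus the temperature. The barrier goes from 18.3 kcal/mol in electronic energy to 32.5 kcal/mol in free energy: by +14.2 kcal/mol. The entropy term alone comes to +13.6 kcal/mol: at the saddle point two molecules move as one unit, and free motion has turned into vibration. Over 47 counted reactions of the class: a median of +13.9 kcal/mol, +12.7 kcal/mol to +14.6 kcal/mol for four in five; here it lies inside that range. Among these reactions a correction of +13.9 kcal/mol brought the electronic barrier to the one in free energy, within a margin of 1.2 kcal/mol, in at least four cases in five. This reaction's own sum, 32.2 kcal/mol, misses the computed 32.5 kcal/mol by 0.3 kcal/mol: inside the margin.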